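`CCC(=O)[C:2]1=[CH:9][O:3][C:8]1(C)C>>CCC(=O)[C:2]([CH:9]=[O:3])=[C:8](C)C`

`COC[C:2]1=[CH:9][O:3][C:8]1(C)C>>COC[C:2]([CH:9]=[O:3])=[C:8](C)C`

Each of the two reactions drawn here, read from left to right, is a four-electron ring opening of a 2H-oxete.

One change separates the two structures: the group on C2, a propanoyl group in the propanoyl member and a methoxymethyl group in the methoxymethyl member. Each reactant holds a four-membered ring of one oxygen and three carbons. Going round it, C2 carries the varied group and is double-bonded to C9; C9 carries one hydrogen and is bonded to O3; O3 is bonded to C8; C8 carries two methyl groups and closes the ring back to C2. In the propanoyl member a carbonyl carbon is attached to C2; in the methoxymethyl member a methylene carbon is attached there, and it carries the methoxy oxygen. The bond changes are the same in the two reactions. O3-C8 breaks and the ring opens. C9-C2 drops to a single bond, while C2-C8 and O3-C9 each rise to a double bond. The varied group stands on C2, next to C8, one end of the breaking bond. Each product is an open-chain aldehyde, with C9 as the aldehyde carbon and O3 as its oxygen. C2 carries that aldehyde group and the varied group, and C8 carries the two methyl groups.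

At 1.0 kcal/mol or less a gap counts as too close to call; all barriers here are electronic energies from one level, B3LYP-D3(BJ)/def2-SVP; a barrier means, for both members, the height above the reactant at its lowest located minimum; each structure is the one optimised in the gas phase, with the solvent model added by a single-point calculation.

In the gas phase one finds a barrier of 19.7 kcal/mol for the propanoyl member and of 23.6 kcal/mol for the methoxymethyl member: the propanoyl member has the lower barrier, by 3.9 kcal/mol.

The propanoyl member's barrier stands at 17.9 kcal/mol and the methoxymethyl member's at 21.7 kcal/mol in a conductor-like polarizable continuum model of acetonitrile: the propanoyl member has the lower barrier, by 3.8 kcal/mol.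

With the change of medium the propanoyl member's barrier moves by -1.8 kcal/mol and the methoxymethyl member's by -1.9 kcal/mol: the gap (the methoxymethyl member's barrier less the propanoyl member's) goes from +3.9 kcal/mol to +3.8 kcal/mol and so moves by 0.1 kcal/mol.

Among 368 counted pairs that 264 reactions of the class form, the sizes of the moves have these medians: 1.8 kcal/mol for a barrier, 0.4 kcal/mol for a gap; for eight of ten gaps the move is 0.9 kcal/mol or less; of the 296 pairs whose gap is called in the gas phase, the order in the conductor-like model of acetonitrile is the same in 287, the reverse in none and too close to call in 9; this pair is one of those counted.

If a further pair of this class is in question, the estimate of the gap in the conductor-like model of acetonitrile is the gap in the gas phase, to within 0.9 kcal/mol in eight cases of ten; against a gap's 0.4 kcal/mol, a barrier's own median move is 1.8 kcal/mol: twice as much or more; these numbers leave aside how near the continuum model comes to the truth.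

The gap of this pair moves by 0.1 kcal/mol, which lies within the 0.9 kcal/mol that covers eight cases of ten; and the order stands: the lower barrier is the propanoyl member's in the gas phase and in the conductor-like model of acetonitrile.

How often such an estimate holds was counted on some computed cases of the class; for further cases it may hold less often.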